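How do I read the step `C[C@H](c1c(F)c(F)c(F)c(F)c1F)[CH:1]=[O+:5][BH3-:6]>>C[C@H](c1c(F)c(F)c(F)c(F)c1F)[CH2:1][O:5][BH2:6]`, and which bonds have to be made and broken?

H6-C1 has to form, and B6-H6 has to break. The step drawn here, read from left to right, is a hydride shift from boron to carbon in the Lewis adduct of a borane and a carbonyl compound.

Start with the reactant, one molecule in which the oxygen of an aldehyde is joined to a borane. C1 carries one hydrogen of its own and is double-bonded to O5. O5 bears the formal positive charge and has B6 as its second neighbour. B6 bears the formal negative charge and holds three hydrogens, one of them named H6. The remaining neighbour of C1 is a carbon drawn with a defined configuration. That carbon bears a methyl group, a hydrogen and a pentafluorophenyl ring: six ring carbons, five of them carrying a fluorine atom and the sixth joined to the side chain.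

Now read across to the product, an alkoxyborane. H6 passes from B6 to C1, and C1-O5 drops to a single bond. C1 now has four neighbours, all joined by single bonds: two hydrogens, the carbon of the side chain, and O5. B6 has three neighbours, namely two hydrogens and O5. No formal charge remains on O5 or on B6.

The barriers told here are electronic energies, all at B3LYP-D3(BJ)/def2-SVP; the geometries are those optimised in the gas phase, and a solvent model enters by single-point energies on them; each barrier stands above the reactant at its lowest located minimum. From a conductor-like polarizable continuum model of acetonitrile to the SMD (solvation model based on density) continuum model of acetonitrile this step's barrier goes from 18.1 kcal/mol to 18.5 kcal/mol; the shift with the change of model is +0.4 kcal/mol. Taking the 257 counted steps of the class together, a median shift of +0.6 kcal/mol is found, and a span of +0.3 kcal/mol to +0.8 kcal/mol for eight of ten; this step belongs to those counted and lies within that span. When a further step of the class is taken up, the barrier in the SMD model of acetonitrile is estimated as the one in the conductor-like model of acetonitrile plus 0.6 kcal/mol, in most cases within 0.3 kcal/mol (so far does the span reach from its median); the margin speaks of the shift alone and leaves open whether either model is right. Carried out on this step, the rule gives 18.1 kcal/mol plus 0.6 kcal/mol, that is 18.7 kcal/mol; the calculation in the SMD model of acetonitrile gives 18.5 kcal/mol, so that 0.2 kcal/mol lies between the two, inside the margin; had nothing been added, 0.4 kcal/mol would lie between the two.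

How often such an estimate holds was counted on some computed cases of the class; for further cases it may hold less often.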